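Which bonds change in the step `CC[S@:1](=O)[O:8][CH2:9][C:4]#[C:2]CC#N>>CC[S:1](=O)(=[O:8])[C:2](CC#N)=[C:4]=[CH2:9]`, how far has each come at its transition state, and where does the step end?

On the left, S1 bears an ethyl group, a doubly bonded oxygen and the singly bonded O8. O8 joins S1 to the methylene carbon C9, and C9 sits on C4, one end of the triple bond. The other end of that triple bond, C2, carries a methylene group that bears the cyano group. On the right, S1 bears the ethyl group and two doubly bonded oxygens, and it sits on C2, which keeps its cyano-bearing methylene group. C2, C4 and C9 now form a chain of two double bonds, with C9 as a methylene end.

The step drawn here, read from left to right, is a [2,3] rearrangement of a propargyl sulfinate to an allenyl sulfone.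

Reading the two sides against each other, C2-S1 forms and C9-O8 breaks. O8-S1 rises to a double bond and C4-C9 rises to a double bond, while C2-C4 goes from triple to double. S1 thus ends up on C2, at the other end of the three-carbon chain from C9.

At the transition state the reacting atoms S1, O8, C9, C4 and C2 form a ring of five atoms. How long are the forming and breaking bonds there? The optimised structure has 1.98 Å for C2-S1 and 1.54 Å for C9-O8 at the transition state. The two ends of the path offer for comparison C2-S1 at 1.82 Å at the product end of the path and C9-O8 at 1.42 Å at the reactant end of the path.

Bond orders are Wiberg bond orders in the IAO basis and charges are IAO charges, at B3LYP-D3(BJ)/def2-SVP. Which of the two bonds has come further? C2-S1 is further along than C9-O8 at the transition state. In numbers, C2-S1 has covered 79% of the way to its product bond order at the transition state, while C9-O8 has covered 19% of the way to its product bond order. Where on the path does the saddle point lie? On average the two forming and breaking bonds stand at 49% of their change in bond order, and this is a central transition state.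

Which atoms change their charge on the way there? The calculation places a charge of 1.22 e on S1 at the reactant end of the path beside a charge of 1.60 e on S1 at the transition state. For the carbon that receives sulfur, the pair is a charge of -0.05 e on C2 at the reactant end of the path and a charge of -0.19 e on C2 at the transition state.

Now the energies: the level is ωB97M-V/def2-TZVP//B3LYP-D3(BJ)/def2-SVP in the gas phase, the energies are given in free energy (harmonic, 1 atm) and a barrier is counted from the minimum at the reactant end of the path, unless something else is named. How high is the climb to this saddle point? The step has a 25.5 kcal/mol barrier in free energy (harmonic, 1 atm) above the minimum at the reactant end of the path at ωB97M-V/def2-TZVP//B3LYP-D3(BJ)/def2-SVP in the gas phase. Where does the step end? The path closes with a -14.5 kcal/mol reaction energy in free energy (harmonic, 1 atm) between the minima at the two ends of the path at ωB97M-V/def2-TZVP//B3LYP-D3(BJ)/def2-SVP in the gas phase.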